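`COC(=O)[C:4]1=[CH:2][C@H:9]2[O:1][C:8](=O)[C@@H:6]1[C:10](C)=[C:3]2C`

On the board, the ester group sits on C4, right next to C6, and a methyl group sits on each of C10 and C3, the two alkene carbons that link C6 to C9. C6 and C9 are the two bridgehead carbons, and each carries one hydrogen. C8 carries a carbonyl oxygen and joins C6 to O1, and O1 joins back to C9, so a lactone bridge of two atoms spans C6 and C9. The remaining bridge runs through C4 and C2, joined by a double bond. We write the whole step out: `COC(=O)[C:4]1=[CH:2][C@H:9]2[O:1][C:8](=O)[C@@H:6]1[C:10](C)=[C:3]2C>>COC(=O)[c:4]1[cH:2][cH:9][c:3](C)[c:10](C)[cH:6]1.O=[C:8]=[O:1]`. Two bonds break, C6-C8 and C9-O1. C8 leaves with O1 as carbon dioxide. What stays behind is a six-membered carbon ring, a benzene ring bearing the ester group and the two methyl groups.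

The step drawn here, read from left to right, is a retro-Diels-Alder loss of carbon dioxide from the bicyclic adduct of a 2-pyrone and an alkyne.

Let us follow a forecaster who had only these structures. The forecaster reasoned that forming the benzene ring would make the step strongly downhill and would keep the barrier moderate. The forecaster thought that C9-O1 would be intrinsically weaker than C6-C8. It reasoned that the oxygen lone pairs would begin to build the second carbonyl of the departing carbon dioxide as C9-O1 stretched. The forecaster judged that any help from the ester group at C4 would be weaker than this help from oxygen. It expected C9-O1 to run ahead of C6-C8 through a single transition state with no intermediate. The forecaster pictured that transition state as central.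

Now to the calculation, and we fix the ground rules at the outset. The level is B3LYP-D3(BJ)/def2-SVP in the gas phase and the energies are given in electronic energy, unless something else is named; a barrier is counted from the minimum at the reactant end of the path. By bond order is meant the Wiberg bond order in the IAO basis, by charge the IAO charge.

We walk the path from the reactant end and keep our eyes on C6-C8 and C9-O1. At 3% of the stretch of the path in which the bonds change the electronic energy at B3LYP-D3(BJ)/def2-SVP in the gas phase is 5.6 kcal/mol above the minimum at the reactant end of the path, with C6-C8 at 1.56 Å (bond order 0.88), C9-O1 at 1.59 Å (0.81).

Where does the transition state lie? The transition state comes at 36% of the stretch of the path in which the bonds change. We stay on C6-C8 and C9-O1 at that point: at 36% of the stretch of the path in which the bonds change the electronic energy at B3LYP-D3(BJ)/def2-SVP in the gas phase is 16.1 kcal/mol above the minimum at the reactant end of the path, with C6-C8 at 1.73 Å (bond order 0.66), C9-O1 at 1.95 Å (0.43). The blind forecast that the transition state would be central does not hold: judged by how far the bond changes have come, the transition state is early.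

Do C6-C8 and C9-O1 change together or one after the other? C9-O1 is half changed at 35% of the stretch of the path in which the bonds change, and C6-C8 is half changed at 52% of that stretch. On the sequence of the two bonds, the blind forecast that C9-O1 would change before C6-C8 along the path holds: along the path C6-C8 lags behind C9-O1.

How many stages does the path have? The forecast that the path would run in one stage holds: the path has a single stage.

How high is the climb? The calculation gives a barrier of 21.2 kcal/mol in electronic energy above the minimum at the reactant end of the path at ωB97M-V/def2-TZVP//B3LYP-D3(BJ)/def2-SVP in the gas phase. The path's own figure is a barrier of 16.1 kcal/mol in electronic energy above the minimum at the reactant end of the path at B3LYP-D3(BJ)/def2-SVP in the gas phase. The blind forecast of 28.0 kcal/mol for the barrier in electronic energy above the minimum at the reactant end of the path at B3LYP-D3(BJ)/def2-SVP in the gas phase was 11.9 kcal/mol too high.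

The point at 36% of the stretch of the path in which the bonds change is not the path's end: its energy stands 67.1 kcal/mol above the minimum at the product end of the path. Then comes a reaction energy in electronic energy between the minima at the two ends of the path at B3LYP-D3(BJ)/def2-SVP in the gas phase that comes to -51.0 kcal/mol.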